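The bonds that have to be made and unmade lie between the labelled atoms of `C[c:1]1[n:10][cH:2][cH:8][n:9][n:7]1.CC(=O)N[CH:6]=[CH2:5]>>CC(=O)N[C@@H:6]1[C@@:1]2(C)[N:10]=[CH:2][C@H:8]([N:9]=[N:7]2)[CH2:5]1`. The step drawn here, read from left to right, is a Diels-Alder reaction of an azine with an alkene. The azine, `C[c:1]1[n:10][cH:2][cH:8][n:9][n:7]1`, is a six-membered aromatic ring of three nitrogen and three carbon atoms, running C1, N10, C2, C8, N9, N7 and back to C1. N7 and N9 are neighbours, and N10 is separated from them by C1 on one side and by C2 and C8 on the other. C1 lies between N7 and N10 and bears the methyl group; C2 and C8 each bear one hydrogen. The alkene, `[CH2:5]=[CH:6]NC(C)=O`, is an acetamide whose nitrogen carries a vinyl group. C6 is the vinyl carbon attached to that amide nitrogen and bears one hydrogen, while C5 is the methylene end with two hydrogens. The amide nitrogen bears one hydrogen and the acetyl group. Two bonds form: C1-C6 joins the methyl-bearing ring carbon to the amide-bearing alkene carbon, and C8-C5 joins the ring carbon beside N9 to the methylene end. In the alkene, C6-C5 drops to a single bond. In the azine, C1-N7, C1-N10, N9-C8 and C2-C8 each drop to a single bond, while N7-N9 and N10-C2 each rise to a double bond. No bond breaks in this step, and every atom of both molecules remains in the product. New in `CC(=O)N[C@H:6]1[CH2:5][C@@H:8]2[CH:2]=[N:10][C@@:1]1(C)[N:7]=[N:9]2` is a bridged bicyclic skeleton: C1 and C8 are its bridgeheads, linked by three two-atom bridges, N7-N9, N10-C2 and C6-C5. C1 now bears the methyl group, N7, N10 and C6; C8 bears its hydrogen, N9, C2 and C5. C6 keeps its hydrogen and the amide nitrogen, and C5 is a methylene group between C6 and C8. Both barriers count from the separated molecules, at B3LYP-D3(BJ)/def2-SVP, with geometries and harmonic frequencies of that level, as ideal gases at 298.15 K and 1 atm each; in this class two molecules meet at the saddle point. A Gibbs free energy of activation adds to the electronic barrier the changes in zero-point energy, thermal enthalpy and, times minus the temperature, entropy. A correction of +15.3 kcal/mol leads from 17.3 kcal/mol in electronic energy to 32.6 kcal/mol in free energy. By itself the entropy term is +14.7 kcal/mol: two molecules that moved freely are one unit at the saddle point, and that motion is now vibration. Over 223 counted reactions of the class: a median of +16.0 kcal/mol, +15.1 kcal/mol to +17.0 kcal/mol for four in five; here it lies inside that range. Adding 16.0 kcal/mol to the electronic barrier of each of these reactions gave the one in free energy to within 1.0 kcal/mol in at least four cases in five: the margin to keep. This reaction's own sum, 33.3 kcal/mol, misses the computed 32.6 kcal/mol by 0.7 kcal/mol: inside the margin.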